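I start with what is drawn. The alkene of the first member is `N#CC[C:3]1=[CH:9]CCCC1`, and its partner is `[N-:6]=[N+:7]=[O:8]`. C3 is a ring carbon without hydrogen, and it bears the cyanomethyl group. C9 is its neighbour across the double bond, and it carries one hydrogen. In the second member, `CC(=O)OC[C:3]1=[CH:9]CCCC1`, C3 bears the acetoxymethyl group instead.

Now I write the step out: `[N-:6]=[N+:7]=[O:8].N#CC[C:3]1=[CH:9]CCCC1>>N#CC[C@@:3]12CCCC[C@@H:9]1[N:6]=[N:7][O:8]2`. O8 closes onto C3 and N6 closes onto C9. Those are the two new bonds, and the reacting atoms form a ring of five atoms at the transition state. C3-C9 drops to a single bond. O8-N7 drops to a single bond too.

Where is the change? It stands on C3, an atom that gains a bond. The methylene stands between C3 and the cyano carbon in one member. It stands between C3 and the ester oxygen in the other.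

What should this change do? The forecaster pictured the partner as a weak, rather electrophilic dipole. It reasoned that the ease of reaction would depend on how electron-rich the alkene was. It also reasoned that both groups would pull density through the saturated carbon. The forecaster judged that the cyano group would pull harder than the ester oxygen. That would leave the cyanomethyl alkene a slightly less willing donor, with a higher barrier. The forecaster expected the acetoxymethyl member to have the lower barrier, and it guessed a value for the gap.

What follows is electronic energy at ωB97M-V/def2-TZVP on geometries from B3LYP-D3(BJ)/def2-SVP in the gas phase, with each barrier counted from the separated molecules, wherever nothing else is named. On the order of the two barriers: the blind forecast that the acetoxymethyl member would have the lower barrier holds: the barrier in electronic energy above the separated molecules at ωB97M-V/def2-TZVP//B3LYP-D3(BJ)/def2-SVP in the gas phase for the acetoxymethyl member, 29.1 kcal/mol, is lower than that for the cyanomethyl member, 30.2 kcal/mol. The blind forecast of 0.7 kcal/mol for the gap by which the acetoxymethyl member would lie below the other, both barriers taken in electronic energy above the separated molecules at ωB97M-V/def2-TZVP//B3LYP-D3(BJ)/def2-SVP in the gas phase, came out 0.4 kcal/mol too small, which counts as a hit.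

I state the change from member to member once more, as a plain result: the barrier in electronic energy above the separated molecules at ωB97M-V/def2-TZVP//B3LYP-D3(BJ)/def2-SVP in the gas phase of the acetoxymethyl member lies 1.1 kcal/mol below that of the cyanomethyl member.

Next I go to the two transition states. Charges are IAO charges and bond orders are Wiberg bond orders in the IAO basis, at B3LYP-D3(BJ)/def2-SVP. The group stands on C3. That is the atom I ask about now. The calculation has C3 with a charge of 0.09 e at the transition state of the cyanomethyl member, and beside it C3 with a charge of 0.07 e at the transition state of the acetoxymethyl member.

Then I place each saddle point on its path: the transition state is central in both members. I take the two forming bonds, O8-C3 and then N6-C9, and the other reacting atoms as one question: the two members are about the same in the mean share of their change in bond order that the two forming bonds have made, the charge on O8, the charge on N6, the charge on C9 and the synchronicity, all at the transition state.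

Where does the step end? The products are `N#CC[C@@]12CCCC[C@@H]1N=NO2` and `CC(=O)OC[C@@]12CCCC[C@@H]1N=NO2`. For these two, the reaction energy in electronic energy between the separate, relaxed molecules of the two sides at ωB97M-V/def2-TZVP//B3LYP-D3(BJ)/def2-SVP in the gas phase for the cyanomethyl member, -13.2 kcal/mol, and that for the acetoxymethyl member, -12.3 kcal/mol, are about the same.

One more look at the barriers, on the geometry's own footing: the barrier in electronic energy above the separated molecules at B3LYP-D3(BJ)/def2-SVP in the gas phase for the acetoxymethyl member, 23.3 kcal/mol, is lower than that for the cyanomethyl member, 24.7 kcal/mol.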